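In `C[N:8](O)[CH2:9][C:2](N)(O)[OH:3]>>C[N:8](O)[C:2](N)(O)[CH2:9][OH:3]`, which bonds have to be made and broken, and how high is the barrier?

Two bonds have to be made and two broken: C2-N8 forms, C9-O3 forms, C2-O3 breaks and C9-N8 breaks. This step is classed by the bonds that change in it: a carbon-nitrogen bond forms, a carbon-oxygen bond forms, a carbon-nitrogen bond breaks and a carbon-oxygen bond breaks; the other members are steps that start from one molecule, taken from two public data sets and computed anew, that share this pattern. The class takes in which changing bonds share an atom and leaves out all else in a structure; in size the members go up to 9 non-hydrogen atoms.

The reactant is an open chain with no ring in it, and the structures show no formal charge. Its nitrogen N8 carries a methyl group, a hydroxy group and the methylene carbon C9. C9 stands between N8 and C2. C2 has four neighbours: C9, the nitrogen of an amino group, the oxygen of one hydroxy group, and O3, the oxygen of a second hydroxy group. The four reacting atoms are therefore N8, C9, C2 and O3, and at the saddle point they form a ring of four atoms. The product is again an open chain. What is new in it are the bonds C2-N8 and C9-O3: C2 now bears N8, the amino group, one hydroxy group and C9, while the methylene carbon C9 now bears C2 and the hydroxy oxygen O3.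

In this class one molecule passes through the saddle point; level, geometries and harmonic frequencies: B3LYP-D3(BJ)/def2-SVP, gas phase; both barriers count from the minimum at the reactant end of the path. To the electronic barrier is added the change in zero-point energy, the energy that a molecule's vibrations keep even at absolute zero. For this step the calculation gives 91.2 kcal/mol in electronic energy and 86.8 kcal/mol with zero-point energy: its correction is -4.4 kcal/mol. Over 104 counted steps of the class: a median correction of -4.0 kcal/mol, -4.6 kcal/mol to -2.8 kcal/mol for four in five; this step's correction lies inside that range. Taking 4.0 kcal/mol off the electronic barrier of each of these steps gave the one with zero-point energy to within 1.2 kcal/mol in at least four cases in five: the margin to keep. Here: 91.2 kcal/mol less 4.0 kcal/mol leaves 87.2 kcal/mol, against 86.8 kcal/mol computed: 0.4 kcal/mol apart, inside the margin.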